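On the left of the arrow, the nitrile sulfide `FC(F)[C:5]#[N+:8][S-:7]` bears a difluoromethyl group on C5, and C5 is joined by a triple bond to N8, which carries a formal positive charge; S7, the terminal atom of the chain, carries a formal negative charge. The second molecule, `COC(=O)O[CH:1]=[C:3](C)C`, has a carbon-carbon double bond between C1 and C3: C1 bears one hydrogen and the oxygen of a methoxycarbonyloxy group, and C3 bears two methyl groups. On the right stands a single molecule, `COC(=O)O[C@H:1]1[S:7][N:8]=[C:5](C(F)F)[C:3]1(C)C`. As drawn, from left to right, this step is a 1,3-dipolar cycloaddition of a nitrile sulfide to an alkene.

The product holds one five-membered ring and no formal charges. Its ring runs from C1 through S7, N8, C5 and C3 back to C1. Two bonds form: C5-C3 joins the nitrile carbon of the one molecule to the methyl-bearing alkene carbon of the other, and S7-C1 joins the sulfur to the alkene carbon that bears the oxygen. The drawing breaks no bond outright. C3-C1 drops to a single bond, and C5-N8, triple on the left, is a double bond on the right. In the product, C3 has four carbon neighbours and no hydrogen: C1, C5 and its two methyl groups. C1 is drawn as a stereocentre, bonded to hydrogen, the carbonate oxygen, S7 and C3.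

One set of geometries, optimised at B3LYP-D3(BJ)/def2-SVP, serves both levels; a reaction energy is the difference between the separate, relaxed molecules of the two sides; electronic energies in the gas phase are used throughout. From B3LYP/def2-SVP to B3LYP-D3(BJ)/def2-SVP this step's reaction energy goes from -40.5 kcal/mol to -51.5 kcal/mol: a shift of -11.0 kcal/mol. In this class, with 792 steps counted, the same change of level shifts the reaction energy by -10.1 kcal/mol in the median, by -11.9 kcal/mol to -8.1 kcal/mol in eight of ten; among those counted, this step lies inside that span. As to a further step of the class, its reaction energy at B3LYP/def2-SVP less 10.1 kcal/mol stands for the one at B3LYP-D3(BJ)/def2-SVP, usually to within 2.0 kcal/mol, as far as that span reaches from the median; it is the shift's spread that the margin measures: how near either level comes to the true value is another matter. Worked on this step, -40.5 kcal/mol less 10.1 kcal/mol makes -50.6 kcal/mol; at B3LYP-D3(BJ)/def2-SVP the calculation gives -51.5 kcal/mol; the two values lie 0.9 kcal/mol apart, inside the margin.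

How often such an estimate holds was counted on some computed cases of the class; for further cases it may hold less often.

This step's reaction energy is better taken from ωB97M-V/def2-TZVP, which on the same geometries gives -60.7 kcal/mol.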